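The bonds to be made and broken carry their atom labels in the reaction as drawn: `CC(C)Oc1ccc(/[C:9](=[N:2]\C)[N:1]=[N+:5]=[N-:7])cc1>>CC(C)Oc1ccc(-[c:9]2[n:2](C)[n:7][n:5][n:1]2)cc1`. As drawn, from left to right, this step is an azide-tetrazole ring closure.

The starting material is one open-chain molecule, an imidoyl azide, and the product is one molecule with the same atoms. Its central carbon, C9, has three partners: a benzene ring, N2 through a double bond, and N1 through a single bond. N2 carries a methyl group and has C9 as its other neighbour. N1 is the start of the azide chain, which runs from N1 through N5 to N7. As drawn, N5 bears a formal positive charge and N7 a formal negative charge, and N5-N7 is a double bond. The benzene ring also carries an isopropoxy group, on the ring carbon opposite the one joined to C9. No bond in that ring or in the isopropoxy group is among those that change.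

One new bond is needed, and that is N2-N7. It joins the nitrogen that bears the methyl group to the outer end of the azide chain. No atom leaves the molecule, and no bond is marked as breaking outright. In the drawn ring, C9-N1 rises to a double bond, and N2-C9 and N1-N5 each drop to a single bond. The product is a tetrazole, a five-membered ring of C9 and four nitrogens. C9 bears the benzene ring, N2 bears the methyl group and is now bonded to N7, and the formal charges are gone.

Gas phase, electronic energies, barriers from the reactant at its lowest located minimum; the geometries come from B3LYP-D3(BJ)/def2-SVP. Between B3LYP-D3(BJ)/def2-SVP and B3LYP-D3(BJ)/def2-TZVP this step's barrier moves by +0.7 kcal/mol: from 12.8 kcal/mol to 13.5 kcal/mol. In its class, 355 steps computed alike, the same change comes to -0.1 kcal/mol in the median and to between -0.5 kcal/mol and +0.7 kcal/mol in eight of ten: this step lies at the upper edge of that span. Between B3LYP-D3(BJ)/def2-SVP and B3LYP-D3(BJ)/def2-TZVP the class's median move is small, -0.1 kcal/mol: on a next step of this class computed alike it is the allowance that counts: 0.8 kcal/mol around the barrier at B3LYP-D3(BJ)/def2-SVP with the median added, as in eight of ten or more of these steps. For this step too the sum came within the allowance: 12.7 kcal/mol, 0.8 kcal/mol from its barrier at B3LYP-D3(BJ)/def2-TZVP.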